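I start at the reactant end, with the molecule as drawn: `O=[c:4]1[o:7][n:1][c:9]([CH:2]2CC2)[o:8]1`. It has a five-membered ring. I walk round that ring and meet C4, O7, N1, C9 and O8, then come back to C4. C4 carries a doubly bonded oxygen outside the ring. C9 carries the cyclopropyl group, attached through C2. O7 sits beside N1 in the ring. I note that link.

Now the other end. The products are carbon dioxide, `O=C=O`, and cyclopropyl isocyanate, `O=C=NC1CC1`. I write the whole step down: `O=[c:4]1[o:7][n:1][c:9]([CH:2]2CC2)[o:8]1>>O=[C:4]=[O:7].C1C[CH:2]1[N:1]=[C:9]=[O:8]`. Then I do the bookkeeping. In the carbon dioxide I find C4 and O7 plus the outer oxygen. In the isocyanate I find N1, C9 and O8 in a chain, with the cyclopropyl group on nitrogen. So the ring must open at two places. N1-O7 breaks. C4-O8 breaks. The cyclopropyl group changes its partner as well, so C2-C9 breaks and C2-N1 forms. That makes three bonds broken and one new bond. C9-O8 rises to a double bond, and so does O7-C4.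

I commit to my questions. Where on the path does the transition state lie? How high is it? Do the bonds change together or one after the other? How many stages does the path have?

I need two conventions in hand to read the path. The level is B3LYP-D3(BJ)/def2-SVP in the gas phase and the energies are given in electronic energy, unless something else is named; a barrier is counted from the minimum at the reactant end of the path. Also, by bond order is meant the Wiberg bond order in the IAO basis.

Now I stand near the reactant end and read the four bonds that break or form, the new one included. At 2% of the stretch of the path in which the bonds change the electronic energy at B3LYP-D3(BJ)/def2-SVP in the gas phase is 9.2 kcal/mol above the minimum at the reactant end of the path, with C2-N1 at 2.41 Å (bond order 0.01), C2-C9 at 1.50 Å (1.00), N1-O7 at 1.47 Å (0.94), C4-O8 at 1.55 Å (0.80).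

Next I move up to the top of the climb. I ask where it sits. The transition state comes at 38% of the stretch of the path in which the bonds change. I place it by the bonds as well. Judged by how far the bond changes have come, the transition state is central.

Now its height. The calculation gives a barrier in electronic energy above the minimum at the reactant end of the path at B3LYP-D3(BJ)/def2-SVP in the gas phase that comes to 40.9 kcal/mol. Beside it I set a barrier in electronic energy above the minimum at the reactant end of the path at ωB97M-V/def2-TZVP//B3LYP-D3(BJ)/def2-SVP in the gas phase that comes to 44.2 kcal/mol.

I go on over the top. On the product side I look at the same four bonds again: the gap between C2 and N1, the link from C2 to C9, and the two ring bonds to oxygen. At 50% of the stretch of the path in which the bonds change the electronic energy at B3LYP-D3(BJ)/def2-SVP in the gas phase is 36.6 kcal/mol above the minimum at the reactant end of the path, with C2-N1 at 2.01 Å (bond order 0.34), C2-C9 at 1.58 Å (0.70), N1-O7 at 2.13 Å (0.13), C4-O8 at 2.30 Å (0.09).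

Now the sequence. I pair each ring bond with a bond at C2. Along the path C2-N1 lags behind N1-O7. Along the path C2-C9 lags behind C4-O8. I want the places on the path as well. I take the two ring bonds: C4-O8 reaches half of its change at 18% of the stretch of the path in which the bonds change, and N1-O7 reaches half of its change at 31% of that stretch. Then I take the two bonds at C2: C2-N1 reaches half of its change at 62% of that stretch, and C2-C9 reaches half of its change at 63% of that stretch.

One question is left, the number of stages. The path has a single stage.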